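I start with what the forecaster could see. It had the two drawn structures, the list of bonds that change, the method and the medium. It had no energy, no length, no bond order.

So I read the structures myself. The reactant is `C[CH:1]([C:8]#[CH:5])[C:3](N)=O`. C1 carries a methyl group, the alkyne carbon C8 and the amide carbon C3. C5 is the terminal alkyne carbon. The product is `C[CH:1]=[C:8]=[CH:5][C:3](N)=O`. There C3 is bonded to C5. I commit to the bookkeeping. C1-C3 breaks. C3-C5 forms. C1-C8 rises to a double bond. The triple bond C8-C5 is drawn as a double bond in the product. No hydrogen moves, and the amide group travels whole. The reacting atoms C1, C8, C5 and C3 form a ring of four atoms at the transition state.

Now the forecaster's line of thought. The forecaster pictured C3 bridging the three-carbon unit, partly bonded to both ends at once. It reasoned that a migrating carbon with no lone pair and no metal to support it should pay dearly. It thought that the old bond would have to be given up largely before the new one paid anything back. The saddle point was expected to look like a homolysis caught in a bridge, so the barrier should be high. The forecaster thought the carbonyl group and the methyl group would ease this only slightly. It judged that alkyne and allene should differ slightly in energy, so the transition state should be central. Both partial bonds were expected to be stretched to roughly equal lengths, and the forming one was guessed to be slightly the longer.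

I turn to the calculation, geometry first. I ask about the breaking bond. It starts with C1-C3 measuring 1.55 Å at the reactant end of the path. The optimised saddle point has C1-C3 measuring 2.15 Å at the transition state. On that stretch, the forecast of 2.15 Å for C1-C3 is exactly the calculated value and counts as a hit.

Next, the new bond. I find C3-C5 measuring 2.12 Å, and the path ends with C3-C5 measuring 1.50 Å at the product end of the path. The blind forecast of 2.25 Å for C3-C5 at the transition state is 0.13 Å longer than the calculated value and counts as a hit.

Lengths are one view of the saddle point. Bond orders are another. A word on definitions: the bond orders are of Wiberg's kind, in the IAO basis and the charges are IAO charges, at B3LYP-D3(BJ)/def2-SVP. The two partial bonds show a bond order of 0.30 for C1-C3 at the transition state and a bond order of 0.29 for C3-C5. The carbon chain shows a bond order of 1.28 for C1-C8 and a bond order of 2.22 for C8-C5. How far along is each? C1-C3 has covered 69% of the way to its product bond order. C3-C5 has covered 27% of the way to its product bond order. On average the two forming and breaking bonds stand at 48% of their change in bond order. Where the saddle point sits on the path is now the question: the blind forecast that the transition state would be central holds: the transition state is central.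

Last, the energies. The convention comes before any value: energies are given in electronic energy at M06-2X/def2-TZVP//B3LYP-D3(BJ)/def2-SVP in the gas phase, unless something else is named, and a barrier is counted from the minimum at the reactant end of the path. I look at the two ends of the path and get a reaction energy in electronic energy between the minima at the two ends of the path at M06-2X/def2-TZVP//B3LYP-D3(BJ)/def2-SVP in the gas phase that comes to -4.0 kcal/mol. Then the climb. The geometry level itself yields a barrier of 75.7 kcal/mol in electronic energy above the minimum at the reactant end of the path at B3LYP-D3(BJ)/def2-SVP in the gas phase. A second functional returns a barrier of 79.9 kcal/mol in electronic energy above the minimum at the reactant end of the path at ωB97M-V/def2-TZVP//B3LYP-D3(BJ)/def2-SVP in the gas phase. The reference value is a barrier of 78.4 kcal/mol in electronic energy above the minimum at the reactant end of the path at M06-2X/def2-TZVP//B3LYP-D3(BJ)/def2-SVP in the gas phase. Against this number, the blind forecast of 64.0 kcal/mol for the barrier in electronic energy above the minimum at the reactant end of the path at M06-2X/def2-TZVP//B3LYP-D3(BJ)/def2-SVP in the gas phase lies 14.4 kcal/mol under the calculated value.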